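Student: Looking at `COc1ccc([C:4](=O)[O:8]/[CH:6]=[N:9]/C)cc1>>COc1ccc([C:4](=O)[N:9](C)[CH:6]=[O:8])cc1`, how high is the barrier, and what does the transition state look like?

Tutor: The forecaster pictured the acyl group walking from O8 to N9 through a closed ring of C4, O8, C6 and N9 at the transition state. Let us read the drawing with that picture in mind. In the reactant, O8 is joined to both C4 and C6, and C6 carries a double bond to N9, which bears a methyl group. C4 is the carbonyl carbon on the para-methoxyphenyl ring. On the product side, N9-C4 is the new bond and O8-C4 is lost, while C6-O8 rises to a double bond and C6-N9 drops to a single bond.

As drawn, from left to right, this step is a Mumm rearrangement.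

The forecaster argued that nothing outside the molecule could relay the acyl group, and that the shift would have to pay for the closed ring on its own. The forecaster reasoned that the para-methoxyphenyl ring would make C4 somewhat less electrophilic. It reasoned that this would slightly raise the cost of the attack by nitrogen. The methyl group on N9 was thought to leave that nitrogen a reasonable nucleophile. The forecaster assumed that N9 would already face the carbonyl, and that no large conformational penalty would come before ring closure. From these points the forecaster inferred a figure for the barrier.

For the geometry, the forecaster pictured C4 as tetrahedral-like between two partial bonds. It reasoned that N9-C4 would be made at roughly the pace at which O8-C4 would be lost, and it guessed a length for each. The forecaster judged that the closing ring would force substantial bond reorganisation before the saddle point, and that the transition state would be central.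

Now to the calculation. The saddle point it locates has a single imaginary frequency of 394i cm-1. Take the incoming nitrogen next: the optimised structure has N9-C4 measuring 1.93 Å at the transition state. The forecast of 1.95 Å for N9-C4 is 0.02 Å longer than the calculated value and counts as a hit. The product carries N9-C4 measuring 1.42 Å at the product end of the path.

On the oxygen side, the reactant has O8-C4 measuring 1.38 Å at the reactant end of the path, and the saddle point has O8-C4 measuring 1.83 Å at the transition state. The forecast of 1.85 Å for O8-C4 is 0.02 Å longer than the calculated value and counts as a hit.

The height of this saddle point comes next, and energies are given in free energy (harmonic, 1 atm) at ωB97M-V/def2-TZVP//B3LYP-D3(BJ)/def2-SVP in the gas phase, unless something else is named, and a barrier is counted from the reactant at its lowest located minimum. The barrier in free energy (harmonic, 1 atm) above the reactant at its lowest located minimum in the gas phase, always with the saddle point and the minima on both sides as optimised at B3LYP-D3(BJ)/def2-SVP, comes to 22.7 kcal/mol at B3LYP-D3(BJ)/def2-SVP, 21.9 kcal/mol at B3LYP-D3(BJ)/def2-TZVP, 26.9 kcal/mol at M06-2X/6-311+G(d,p), 27.9 kcal/mol at M06-2X/6-31G(d) and 24.4 kcal/mol at ωB97M-V/def2-TZVP. The blind forecast of 30.0 kcal/mol for the barrier in free energy (harmonic, 1 atm) above the reactant at its lowest located minimum at ωB97M-V/def2-TZVP//B3LYP-D3(BJ)/def2-SVP in the gas phase lies 5.6 kcal/mol over the calculated value. Across the whole step the calculation has a reaction energy in free energy (harmonic, 1 atm) between the separate, relaxed molecules of the two sides at ωB97M-V/def2-TZVP//B3LYP-D3(BJ)/def2-SVP in the gas phase that comes to -16.4 kcal/mol.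

For the bonding at the saddle point, by bond order is meant the Wiberg bond order in the IAO basis, by charge the IAO charge, at B3LYP-D3(BJ)/def2-SVP. The two bonds to C4 stand at an N9-C4 bond order of 0.41 at the transition state and an O8-C4 bond order of 0.43. Around C6 we find a C6-O8 bond order of 1.33 and a C6-N9 bond order of 1.59. The charge picture on the oxygen runs from O8 with a charge of -0.34 e at the reactant end of the path to O8 with a charge of -0.44 e at the transition state. Now the progress of each bond: N9-C4 stands at 39% of its change in bond order, and O8-C4 stands at 56% of its change in bond order. Over the pair, the two forming and breaking bonds have made 47% of their change in bond order on average, and the structure has a synchronicity of 0.82 at the transition state. The blind forecast that the transition state would be central holds: the transition state is central.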